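`CS(=O)(=O)[N:7]=[N+:9]=[N-:5].CC(C)(C)OC[C:8]#[CH:2]`

Notes on the azide and alkyne step. Reactant end of the path: two separate molecules, with no bond between them. The azide is a chain of three nitrogens. N7 carries the methylsulfonyl group through a bond to sulfur, N9 stands in the middle with a formal plus charge, and N5 is the terminal atom with a formal minus charge. In the alkyne, C8 and C2 are joined by a triple bond. C2 is the terminal carbon and carries the hydrogen, while C8 carries a methylene group that leads through oxygen to a tert-butyl group.

The whole step as drawn: `CS(=O)(=O)[N:7]=[N+:9]=[N-:5].CC(C)(C)OC[C:8]#[CH:2]>>CC(C)(C)OC[c:8]1[n:7](S(C)(=O)=O)[n:9][n:5][cH:2]1`.

The step drawn here, read from left to right, is a 1,3-dipolar cycloaddition of an azide to an alkyne.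

Reading across the arrow, two bonds form, N7-C8 and N5-C2. So C8, the carbon with the side chain, ends up on the nitrogen with the sulfonyl group, and C2, the terminal carbon, ends up on the terminal nitrogen. The product as drawn has a five-membered ring of three nitrogens and two carbons, with the methylsulfonyl group on one ring nitrogen and the side chain on the neighbouring ring carbon. C8-C2, a triple bond on the left, is a ring bond on the right, and N9-N5 is a ring bond there too. All five atoms of the azide chain and the alkyne unit end up in that ring.

To follow these atoms along the path I need bond orders and energies. Bond orders are Wiberg bond orders in the IAO basis. What follows is electronic energy at B3LYP-D3(BJ)/def2-SVP in the gas phase wherever nothing else is named, with each barrier counted from the complex of the two partners.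

The pairs to watch are N7 with C8 and N5 with C2. 3% into the stretch of the path in which the bonds change, the electronic energy at B3LYP-D3(BJ)/def2-SVP in the gas phase stands at 12.1 kcal/mol above the complex of the two partners; N7-C8 is 2.49 Å long (bond order 0.07), N5-C2 is 2.44 Å long (0.08).

Where does the transition state lie? The transition state comes at 32% of the stretch of the path in which the bonds change. The climb to that point comes out as a barrier of 19.0 kcal/mol in electronic energy above the complex of the two partners at B3LYP-D3(BJ)/def2-SVP in the gas phase. Beside it stands a barrier of 24.4 kcal/mol in electronic energy above the complex of the two partners at ωB97M-V/def2-TZVP//B3LYP-D3(BJ)/def2-SVP in the gas phase.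

How far have the bond changes come there? Judged by how far the bond changes have come, the transition state is early.

How many stages does the path have? The path has a single stage.

At which place in the stretch is each of the two new bonds half changed? N5-C2 is half changed at 49% of the stretch of the path in which the bonds change, and N7-C8 is half changed at 63% of that stretch.

Now look again at N7-C8 and N5-C2. 97% into the stretch of the path in which the bonds change, the electronic energy at B3LYP-D3(BJ)/def2-SVP in the gas phase stands at 39.9 kcal/mol below the complex of the two partners; N7-C8 is 1.52 Å long (bond order 1.09), N5-C2 is 1.39 Å long (1.27).

The point at 97% of that stretch is not the path's end: its energy stands 16.9 kcal/mol above the minimum at the product end of the path. The calculation finds a reaction energy in electronic energy between the minima at the two ends of the path at B3LYP-D3(BJ)/def2-SVP in the gas phase that comes to -56.8 kcal/mol.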